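`CC(=O)/[CH:4]=[N+:9](/C)[O-:5].COCC[C:3]#[CH:7]`

Note to self: read the drawing through, then touch the energies.

C4 carries a hydrogen and an acetyl group and is drawn double-bonded to N9. N9 also bears a methyl group and O5, with a formal positive charge on N9 and a formal negative charge on O5. On the other partner, C7 is the terminal alkyne carbon with its hydrogen, and C3 bears a two-carbon chain that ends in a methoxy group. The whole step as drawn: `CC(=O)/[CH:4]=[N+:9](/C)[O-:5].COCC[C:3]#[CH:7]>>COCC[C:3]1=[CH:7][C@H:4](C(C)=O)[N:9](C)[O:5]1`.

The step drawn here, read from left to right, is a 1,3-dipolar cycloaddition of a nitrone to an alkyne.

Two bonds form, C4-C7 and O5-C3. The drawing leaves no choice about the pairing: the carbon with the acetyl group goes to the terminal alkyne carbon, and the negatively charged oxygen goes to the alkyne carbon with the chain. C4-N9 drops to a single bond. C7-C3 is drawn triple on the left and double on the right, and C7 keeps its hydrogen. On the right the formal charges on N9 and O5 are gone, N9 still has its methyl group, and the acetyl group still stands on C4. The drawn product holds a five-membered ring, and its C4 has four different neighbours: hydrogen, the acetyl carbon, N9 and C7.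

From here on, unless the sentence names something else, read every energy as electronic energy at B3LYP-D3(BJ)/def2-SVP in the gas phase and every barrier as measured from the complex of the two partners. Also, by bond order is meant the Wiberg bond order in the IAO basis.

The atoms to watch are C4 and C7, and with them O5 and C3. The point at 4% of the stretch of the path in which the bonds change has an electronic energy at B3LYP-D3(BJ)/def2-SVP in the gas phase of 7.4 kcal/mol above the complex of the two partners, with 2.58 Å for C4-C7 (bond order 0.06), 2.48 Å for O5-C3 (0.07).

How high does the path go at its transition state? The calculation gives a barrier that comes to 16.3 kcal/mol above the complex of the two partners, in electronic energy at B3LYP-D3(BJ)/def2-SVP in the gas phase. Beside it stands a barrier that comes to 18.1 kcal/mol above the complex of the two partners, in electronic energy at ωB97M-V/def2-TZVP//B3LYP-D3(BJ)/def2-SVP in the gas phase.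

Where does the transition state lie on the stretch? 39% of the stretch of the path in which the bonds change lies before the transition state.

How far have the two forming bonds come by then? Early or late is judged here by the bond orders: on average the two forming bonds have come 32% of their way at the transition state (early under 40%, late over 60%), which makes it early; the place on the way, in per cent of the stretch, is a second measure. The shape there is s-trans: the oxygen of the acetyl group on C4 is on the side of its bond to C4 away from the double bond C4-N9. The path runs in one stage.

Back to C4-C7 and O5-C3 on the far side of the saddle point. The point at 74% of the stretch of the path in which the bonds change has an electronic energy at B3LYP-D3(BJ)/def2-SVP in the gas phase of 4.1 kcal/mol below the complex of the two partners, with 1.74 Å for C4-C7 (bond order 0.81), 1.77 Å for O5-C3 (0.71). The path goes on beyond the point at 74% of that stretch: the energy there is still 34.0 kcal/mol above the minimum at the product end of the path. The step has a reaction energy of -38.1 kcal/mol between the minima at the two ends of the path, in electronic energy at B3LYP-D3(BJ)/def2-SVP in the gas phase.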